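On seeing the two structures, the forecaster thought of a three-atom nitrogen unit adding across a carbon-carbon double bond. In `C=CC[N:3]=[N+:2]=[N-:5].NC(=O)[CH:8]=[CH2:9]>>C=CC[N:3]1[N:2]=[N:5][C@@H:8](C(N)=O)[CH2:9]1` the nitrogen chain N3, N2, N5 hangs from an allyl group at N3, while the double bond C9-C8 carries a primary amide group at C8 and two hydrogens at C9. As drawn, N3-C9 forms and N5-C8 forms, and the product `C=CC[N:3]1[CH2:9][C@H:8](C(N)=O)[N:5]=[N:2]1` contains a five-membered ring made of three nitrogens and two carbons. For the names used below, partner A is `C=CC[N:3]=[N+:2]=[N-:5]`, which bears N2, N3 and N5, and partner B is `[CH2:9]=[CH:8]C(N)=O`, which bears C8 and C9.

The forecaster reasoned that both new bonds would close in one transition state. It reasoned that the amide group, kept in conjugation with the double bond in the s-cis arrangement, would polarize the alkene so that C9 should be the more electrophilic carbon. The forecaster inferred that the bond to C9 should be more advanced at the saddle point, and that the bond to C8 should trail. Two grounds were given for this: the forecaster thought C8 harder to reach, and it reasoned that bonding at C8 would interrupt the conjugation with the carbonyl group. The contact at C8 was accordingly expected to be the longer of the two.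

For the barrier, the forecaster argued that the amide group would bring down the empty orbital of the alkene only somewhat, and that the allyl-substituted nitrogen chain should behave as an ordinary partner of its kind. The forecaster mistakenly assumed that the s-cis arrangement would add a small conformational cost; it is in fact the preferred conformation of partner B. The height was to be counted from the weakly bound pair of molecules, and an ordinary activated addition was expected. As to the position of the saddle point, the forecaster judged that the release of energy should push it toward the reactant side, but it concluded that the partial bond lengths would be those of a central transition state; central was its guess.

The optimised saddle point is a ring of five reacting atoms, with the amide carbonyl group s-cis to the reacting double bond and with a single imaginary frequency of 381i cm-1, and the path has a single stage. The geometry comes before the energies. The contact to the methylene end appears as N3-C9 measuring 2.05 Å at the transition state, against N3-C9 measuring 1.46 Å at the product end of the path. On this distance, the blind forecast of 2.05 Å for N3-C9 at the transition state was exactly right, which counts as a hit. The contact to the carbon that bears the amide group appears as N5-C8 measuring 2.26 Å, against N5-C8 measuring 1.49 Å at the product end of the path. The blind forecast of 2.32 Å for N5-C8 at the transition state was 0.06 Å too long, which counts as a hit.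

Lengths say where the atoms stand; bond orders say what has become of the bonding. In what comes next, by bond order is meant the Wiberg bond order in the IAO basis, by charge the IAO charge, at B3LYP-D3(BJ)/def2-SVP. Within the nitrogen chain the calculation finds a bond order of 1.44 for N3-N2 at the transition state and a bond order of 2.12 for N2-N5, and the alkene retains a bond order of 1.52 for C9-C8. For the two new bonds, N3-C9 has made 38% of its change in bond order, and N5-C8 has made 30% of its change in bond order. In the same terms, the two forming bonds have made 34% of their change in bond order on average. Concerning the place of the saddle point along the path, the blind forecast that the transition state would be central does not hold: the saddle point is early.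

The remaining question is how high the saddle point lies. For the energies, barriers are counted from the complex of the two partners; unless something else is named they are given in electronic energy, in the gas phase, at ωB97M-V/def2-TZVP//B3LYP-D3(BJ)/def2-SVP. A decomposition is available from the separated molecules: the 19.0 kcal/mol of electronic energy to distort partner A, the 6.0 kcal/mol of electronic energy to distort partner B and the electronic interaction energy of -18.4 kcal/mol between them add up to the barrier of 6.6 kcal/mol in electronic energy above the separated molecules at B3LYP-D3(BJ)/def2-SVP in the gas phase. Within it, the electronic distortion energy of partner B at B3LYP-D3(BJ)/def2-SVP in the gas phase, 6.0 kcal/mol, is smaller than that of partner A, 19.0 kcal/mol. Between the two ends of the path stands a reaction energy in electronic energy between the minima at the two ends of the path at ωB97M-V/def2-TZVP//B3LYP-D3(BJ)/def2-SVP in the gas phase that comes to -28.9 kcal/mol. The climb to the saddle point comes out as an 18.4 kcal/mol barrier in electronic energy above the complex of the two partners at ωB97M-V/def2-TZVP//B3LYP-D3(BJ)/def2-SVP in the gas phase. For that height, the blind forecast of 20.5 kcal/mol for the barrier in electronic energy above the complex of the two partners at ωB97M-V/def2-TZVP//B3LYP-D3(BJ)/def2-SVP in the gas phase was 2.1 kcal/mol too high.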